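The forecaster could see the structures, the bonds that change, the level and the medium, and it could see no number from the calculation. The reaction as drawn is `C(O)[C@@H]1O[C@H](n2c(ccc2)/[CH:3]=[N:1]/c2ccc(F)cc2)[C@H]([C@H]1O)O.[CH:8](=[CH:7]\[N:5]1[C@@H](CCC1)[C:4](=O)[OH:11])/C>>[C@H]1(O)[C@H](CO)O[C@@H]([C@H]1O)n1c([C@H:3]([C@@H:8](/[CH:7]=[N+:5]2\CCC[C@H]2[C:4]([O-:11])=O)C)[NH:1]c2ccc(cc2)F)ccc1`. The step is an addition of a proline enamine to an imine.

On the left stand two molecules. In the substrate, the imine carbon C3 carries a pyrrole ring and the imine nitrogen N1 carries a fluorophenyl group. In the propanal proline enamine, C7 is attached to N5 of the five-membered ring, C8 carries a methyl group, and H11 sits on O11 of the acid group. Two bonds form, C3-C8 and N1-H11, and H11-O11 breaks. The product carries a positive charge on N5 and a negative charge on O11.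

What could be reasoned from this alone? The forecaster reasoned that in the gas phase the acid would have to activate the imine within one cyclic arrangement. It reasoned that N1 is fairly basic and that the transfer of H11 should run ahead of the full formation of C3-C8. It expected H11 to sit nearer N1 than O11, with N1-H11 only slightly longer than a normal bond to hydrogen. The forecaster expected the pyrrole ring to make C3 a weaker electrophile, and it thought the fluorophenyl group would only slightly offset this. The forecaster reasoned that this would push the transition state somewhat late. It judged that the strong enamine and a tightly bound ion pair would bring C3 and C8 close at the saddle point. The forecaster reasoned that the barrier would include the cost of separating charge in the gas phase and the lost conjugation between imine and pyrrole. It judged that acid activation and the strong nucleophile would offset much of this.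

What has to be known first is what stands behind the numbers. OrbMol v2 (a neural network potential) supplied coordinates and energies. Barriers start from the complex of both partners, in gas-phase electronic energy.

How far apart do the two joining carbons stand? C3 and C8 are unbonded in the reactants and joined in the product. The new bond comes out with a C3-C8 separation of 1.57 Å at the product end, set beside C3-C8 at 2.23 Å at the saddle. The forecast of 2.10 Å for C3-C8 came out 0.13 Å too short.

And where is the proton? Its new partner holds it with N1-H11 at 1.02 Å in the path's last minimum, set beside an N1-H11 distance of 1.05 Å at the saddle. The guess of 1.12 Å for N1-H11 came out 0.07 Å too long.

What of the bond that breaks? The acid group holds H11 with H11-O11 measuring 0.99 Å at the start of the path, set beside an H11-O11 distance of 1.66 Å in the transition structure.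

Distances alone leave open how much bonding each pair shares. GFN2-xTB yielded the bond orders, of Wiberg's kind. The bonds drawn as made and broken show a bond order of 0.29 for C3-C8 at the saddle point, a bond order of 0.81 for N1-H11 and a bond order of 0.09 for H11-O11. In the reactant C7-C8 is drawn as a double bond, and in the product N5-C7 is. That pair comes out with a bond order of 1.42 for C7-C8 at the saddle and a bond order of 1.39 for N5-C7. C3-N1, drawn double in the reactant, and O11-C4 of the acid group complete the labelled set, with a bond order of 1.33 for C3-N1 and a bond order of 1.43 for O11-C4.

What remains to be known is the energy. The balance of the step is a reaction energy of -1.5 kcal/mol from one end of the path to the other. And how high is the saddle point? This step has a 15.7 kcal/mol barrier. The blind forecast of 11.0 kcal/mol for the barrier lay 4.7 kcal/mol too low. The barrier is counted from one conformer and arrangement of the partners, and a lower one is not ruled out. The potential was trained to match ωB97M-V/def2-TZVPD. A shift fitted to DFT on related steps lowered the energy of the saddle point by three tenths of a kcal/mol. Zero-point energy is left out of the electronic energies, while a hydrogen moves in this step.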